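How far along its path does the saddle point of the step `[CH:1]#[N+:5][CH2-:3].CCC[C:7]#[N:6]>>CCC[C:7]1=[N:6][CH2:3][N:5]=[CH:1]1` lie, and where does that place the step among the others of its class?

C1-C7 and C3-N6 have to be made, and these are the two bonds that form; no bond has to break. C7-N6 drops to a double bond from the triple bond of the nitrile, and C1-N5 likewise drops from a triple to a double bond. N5-C3 stands as a single bond in both drawings, on the left and on the right of the arrow. One reactant is the nitrile ylide `[CH:1]#[N+:5][CH2-:3]`, the other is the nitrile `CCC[C:7]#[N:6]`, and the product is `CCC[C:7]1=[N:6][CH2:3][N:5]=[CH:1]1`. The step drawn here, read from left to right, is a 1,3-dipolar cycloaddition of a nitrile ylide to a nitrile.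

Start with the ylide. Its heavy atoms run in a chain: C1, N5, C3. C1 is a terminal carbon that carries one hydrogen and no other group, and a triple bond joins it to N5. N5 bears the formal positive charge and has no substituent beyond its two neighbours in the chain. C3 is a methylene end with two hydrogens and the formal negative charge. So both ends of the ylide carry hydrogen and nothing else.

The nitrile brings one group: a propyl chain, three carbons long, on C7. N6 bears no substituent at all; it is the terminal atom of the cyano group. Of the four atoms that take up new bonds, C1, C3, C7 and N6, only C7 therefore carries a carbon substituent.

In the product C1 is bonded to C7 and C3 to N6, so a five-membered ring closes, in the order C7, N6, C3, N5, C1. The ring holds two double bonds, each from a carbon to a nitrogen. C3 stands as the saturated methylene carbon between the two ring nitrogens, C1 keeps its hydrogen, and C7 keeps the propyl chain as the one substituent on the ring. The product bears no formal charge.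

Counted from the complex of the two partners, the energies are electronic, at B3LYP-D3(BJ)/def2-SVP in the gas phase; how far a bond has come is measured by the share made of its change in Wiberg bond order from end to end of the path. The barrier comes to 13.9 kcal/mol, the reaction energy to -52.8 kcal/mol. At the saddle point C1-C7 measures 2.24 Å (bond order 0.29) and C3-N6 measures 2.34 Å (bond order 0.23). There the two forming bonds have come 25% of their way on the mean; in its class, 32 steps computed alike, the median is 23% and eight of ten lie between 18% and 24%: this step lies at the upper edge of that span, within a point of its end. Halved at the median of their reaction energies, -57.0 kcal/mol, these steps show a median of 22% at the saddle points of the more downhill half and of 24% in the other half: in this class the bonds have come less far at the saddle points of the more downhill steps; this step is of the less downhill half. Three classes computed alike, in the order of their median reaction energies, each with that median and with the median of how far the bonds have come at its saddle points: this step's class, 32 steps: -57.0 kcal/mol, 23%; a 1,3-dipolar cycloaddition of a nitrile sulfide to a carbonyl group, 56 steps: -23.5 kcal/mol, 32%; a [2,3]-sigmatropic rearrangement of a propargylic sulfenate to an allenyl sulfoxide, 72 steps: +4.1 kcal/mol, 50%. A next step of this step's class has 5 points to allow for around the class's median: eight of ten or more of its steps keep within that; less far the more downhill that next step is. At the more reliable ωB97M-V/def2-TZVP the median reaction energy for the 1,3-dipolar cycloaddition of a nitrile sulfide to a carbonyl group would be about -36 kcal/mol in place of -23.5 kcal/mol. At ωB97M-V/def2-TZVP the median reaction energy for the [2,3]-sigmatropic rearrangement of a propargylic sulfenate to an allenyl sulfoxide would be about -4 kcal/mol in place of +4.1 kcal/mol, so over half of the steps counted for it are downhill, not uphill.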